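How high is the barrier of the step `COC(=O)[C:6]1=[CH:1][C@@H:4]2C[C@H](Br)[C@H:2]1[O:7][C:9]2=O>>COC(=O)[C:6]1=[CH:2][C@@H](Br)C[CH:4]=[CH:1]1.O=[C:9]=[O:7]`, and what does its transition state look like?

The forecaster pictured six electrons reorganising over the ring while the lactone bridge came away. As drawn, from left to right, this step is a retro-Diels-Alder loss of carbon dioxide from the bicyclic adduct of a 2-pyrone and an alkene.

The drawn reactant holds a six-membered carbocycle of C6, C1, C4, a methylene carbon, the bromine-bearing carbon and C2. The lactone bridge spans this ring: O7 is bonded to C2, C9 is bonded to C4, and C9 carries the carbonyl oxygen. The ester group stands on C6, and the ring double bond lies between C6 and C1. Two bonds break, C4-C9 and C2-O7. On the way to the product, C1-C6 drops to a single bond. C4-C1 rises to a double bond, and so does C6-C2. O7-C9 rises to a double bond in the carbon dioxide that leaves.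

The forecaster reasoned that fragmentations of lactone bridges should need heating. It thought the ester group on C6 would help with the developing partial charges and lower the barrier a little, but was probably mistaken about that help, as an electron-withdrawing ester tends to destabilise any positive charge on the neighbouring C2. It judged the bromine a remote spectator. The forecaster thought C2-O7 the weaker and more polar of the two breaking bonds. It reasoned that lone-pair donation from the carbonyl oxygen on C9 would assist that cleavage and make C2-O7 the more advanced bond, but it mistook the role of the carbonyl group, which assists by accepting electron density from O7. It expected C4-C9 to be less advanced and yet the longer distance, since carbon-carbon bonds should be intrinsically longer. The forecaster concluded that the transition state should sit midway along the path, with both bonds stretched alike and the diene still unformed.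

The energies come next. The level is ωB97M-V/def2-TZVP//B3LYP-D3(BJ)/def2-SVP in the gas phase, the energies are given in electronic energy with zero-point energy and a barrier is counted from the reactant at its lowest located minimum, unless something else is named. The step as a whole has a reaction energy that comes to -7.2 kcal/mol in electronic energy with zero-point energy between the separate, relaxed molecules of the two sides at ωB97M-V/def2-TZVP//B3LYP-D3(BJ)/def2-SVP in the gas phase. The height of the climb is the harder question, and it is answered on several levels. One set of structures, the saddle point and the minima on both sides as optimised at B3LYP-D3(BJ)/def2-SVP, gives a barrier in electronic energy with zero-point energy above the reactant at its lowest located minimum in the gas phase of 28.7 kcal/mol at B3LYP-D3(BJ)/def2-SVP, 27.3 kcal/mol at B3LYP/6-31G(d), 38.1 kcal/mol at M06-2X/6-31G(d), 36.3 kcal/mol at ωB97X-D/def2-SVP and 35.8 kcal/mol at ωB97M-V/def2-TZVP. The blind forecast of 32.0 kcal/mol for the barrier in electronic energy with zero-point energy above the reactant at its lowest located minimum at ωB97M-V/def2-TZVP//B3LYP-D3(BJ)/def2-SVP in the gas phase was 3.8 kcal/mol too low.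

Now the two breaking bonds, one at a time. For the bonds, by bond order is meant the Wiberg bond order in the IAO basis, by charge the IAO charge, at B3LYP-D3(BJ)/def2-SVP. Along the path the carbon-carbon bond of the bridge goes from a C4-C9 distance of 1.53 Å at the reactant end of the path to a C4-C9 distance of 1.79 Å at the transition state. The forecast of 2.25 Å for C4-C9 was 0.46 Å too long. The carbon-oxygen bond of the bridge runs from a C2-O7 distance of 1.45 Å at the reactant end of the path to a C2-O7 distance of 2.17 Å at the transition state. The forecast of 2.10 Å for C2-O7 was 0.07 Å too short, which counts as a hit. The two bonds are stretched more unequally than the forecaster expected, and C2-O7, not C4-C9, is the longer.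

The bond orders at the saddle point give the electronic side of the same structure. The bond order of C4-C9 at the transition state, 0.58, is larger than that of C2-O7, 0.27. Inside the ring the saddle point carries C4-C1 with a bond order of 1.29 at the transition state, C6-C2 with a bond order of 1.37 and C1-C6 with a bond order of 1.39. The departing unit shows O7-C9 with a bond order of 1.49. Its oxygen shows a charge of -0.34 e on O7 at the reactant end of the path and a charge of -0.44 e on O7 at the transition state. Its carbon shows a charge of 0.51 e on C9 at the reactant end of the path and a charge of 0.53 e on C9 at the transition state.

What remains is the position of the saddle point on the path. C4-C9 has made 38% of its change in bond order, and C2-O7 has made 70% of its change in bond order. On average the two breaking bonds stand at 54% of their change in bond order, and the structure has a synchronicity of 0.70 at the transition state. The path has a single stage, and along the path C2-O7 changes before C4-C9. The blind forecast that the transition state would be central holds: the transition state is central.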